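Notes to self on the amide shift in `[H]/N=[C:6](/[N:3]=[C:2](\C)N)[C:9](N)=O`, which ends as `C[C:2](N)([N:3]=[C:6]=N)[C:9](N)=O`.

Start with what sits where. C6 is an imine carbon: it carries a double bond to a nitrogen that bears a hydrogen, a bond to N3, and a bond to C9. C9 is the carbonyl carbon of a primary amide group. N3 is drawn with a double bond to C2, and C2 carries a methyl group and an amino group. So C6, N3 and C2 are a chain of three atoms, and C9 hangs on one end of it. In the product C9 sits on the other end. C9-C2 forms and C9-C6 breaks. As drawn, C2-N3 drops to a single bond and C6-N3 rises to a double bond, so C2 ends up with four single bonds and C6 sits between two double bonds to nitrogen. The reacting atoms C9, C6, N3 and C2 form a ring of four atoms at the transition state.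

What would one expect from the drawing alone? The forecaster reasoned that a carbon group crossing a three-atom unit has to be partly bonded to both ends at once, and it expected a costly barrier for that. The forecaster thought that the carbonyl of the migrating group and the amino group on C2 could ease the crossing somewhat. The forecaster argued that the reactant gives up its conjugated chain for a cumulated unit and a saturated carbon, so the product should lie above the reactant and the transition state should come late. The forecaster inferred from the same argument that C9-C6 would stretch before C9-C2 picks up strength. It expected no intermediate, only one continuous passage over one saddle.

Now the path itself. Two conventions to fix beforehand: barriers are counted from the minimum at the reactant end of the path; unless something else is named they are given in electronic energy, in the gas phase, at B3LYP-D3(BJ)/def2-SVP. Also, bond orders are Wiberg bond orders in the IAO basis.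

On the climb, the thing to watch is how C9 stands between its old partner and its new one: at 26% of the stretch of the path in which the bonds change the electronic energy at B3LYP-D3(BJ)/def2-SVP in the gas phase is 68.1 kcal/mol above the minimum at the reactant end of the path, with C9-C2 at 2.38 Å (bond order 0.06), C9-C6 at 1.94 Å (0.61).

Next, look at the same two distances just beyond the top, where C9 hangs between C6 and C2: at 50% of that stretch the energy is 74.7 kcal/mol, with C9-C2 at 2.20 Å (bond order 0.36), C9-C6 at 2.18 Å (0.21).

Where is the top? The transition state lies at 42% of the stretch of the path in which the bonds change. On its position, the blind forecast that the transition state would be late does not hold: judged by how far the bond changes have come, the transition state is central.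

For the height of the saddle the calculation gives a barrier of 76.6 kcal/mol in electronic energy above the minimum at the reactant end of the path at B3LYP-D3(BJ)/def2-SVP in the gas phase. The single point on the same geometry comes out as a barrier of 77.8 kcal/mol in electronic energy above the minimum at the reactant end of the path at ωB97M-V/def2-TZVP//B3LYP-D3(BJ)/def2-SVP in the gas phase. Set against that, the blind forecast of 42.0 kcal/mol for the barrier in electronic energy above the minimum at the reactant end of the path at B3LYP-D3(BJ)/def2-SVP in the gas phase came out 34.6 kcal/mol too low.

How the two bonds of C9 compare at the saddle: C9-C6 is further along than C9-C2 at the transition state. Now the sequence. The blind forecast that C9-C6 would change before C9-C2 along the path has the numbers leaning its way: they put C9-C6 ahead, though not by enough on every measure for a firm call.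

Last item, the shape of the profile. The forecast that the path would run in one stage holds: the path runs in one stage.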